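In `[BH3-:8][NH3+:4].C[Si](C)(C)C[N:2]=[CH2:7]>>[BH2:8][NH2:4].C[Si](C)(C)C[NH:2][CH3:7]`, the bonds to be made are H4-N2 and H8-C7, and the bonds to be broken are H4-N4 and B8-H8. The step drawn here, read from left to right, is a transfer of two hydrogens from an amine borane to an imine. The amine borane is drawn with a formal negative charge on B8 and a formal positive charge on N4, and each of these atoms bears three hydrogens, among them H8 on B8 and H4 on N4. The imine has a double bond between N2 and C7. C7 is a methylene end, and N2 bears a trimethylsilylmethyl group. H4 goes from nitrogen to nitrogen, H8 goes from boron to carbon, and C7-N2 drops to a single bond. In the products N2 is the nitrogen of a secondary amine, C7 is a methyl carbon, and B8 and N4 carry no formal charge and two hydrogens each. Both barriers are electronic energies in the gas phase, counted from the separated molecules, on geometries from B3LYP-D3(BJ)/def2-SVP. 5.1 kcal/mol at B3LYP-D3(BJ)/def2-SVP, 9.6 kcal/mol at B3LYP-D3(BJ)/def2-TZVP: this step's barrier moves by +4.5 kcal/mol between the two. Eight of ten of the 73 steps of its class computed alike show a move between +4.1 kcal/mol and +6.0 kcal/mol, with a median of +4.5 kcal/mol: this step lies inside that span. For a next step of this class computed alike, add the class's median to its barrier at B3LYP-D3(BJ)/def2-SVP and allow 1.5 kcal/mol either way for the barrier at B3LYP-D3(BJ)/def2-TZVP: it held in eight of ten or more of these steps. With nothing added this step's barriers at B3LYP-D3(BJ)/def2-SVP and at B3LYP-D3(BJ)/def2-TZVP lie 4.5 kcal/mol apart; adding the median gives 9.6 kcal/mol and leaves 0.0 kcal/mol: within the allowance. This step does not belong to the 73 steps counted.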